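The two partners are `C/[CH:3]=[CH:4]\N` and `[H]/N=[CH:2]/[O:7]C`. In the first, the alkene carbon C4 bears an amino group and its neighbour C3 bears a methyl group. In the second, C2 is doubly bonded to an imine nitrogen and singly bonded to the methoxy oxygen O7. The product is `[H]/N=[CH:2]/[C@H:4](N)[C@H:3](C)[O:7]C`. Reading from one side to the other, C2-C4 forms, O7-C3 forms and C2-O7 breaks, while C4-C3 drops to a single bond. The alkene is thereby set between the carbon and the oxygen of the other partner, and the reacting atoms C2, C4, C3 and O7 form a ring of four atoms at the transition state.

From the structures alone, the forecaster reasoned that the imine nitrogen could take up electron density as carbon attaches to C2, so the push of the alkene onto C2 should be the opening event. The forecaster judged that the amino group on C4 would give no support to positive charge left on C3, and that the methyl group there would help only weakly. It reasoned that the methoxy group therefore could not depart as a free species and would have to slide across to C3 within the same event. The loosening of the bond from C2 to oxygen was thus expected to trail the making of the carbon-carbon bond. The forecaster pictured the oxygen transfer as a distinct second phase beyond the saddle point, so that the path would run in two stages through one transition state. With one change advanced and the others beginning, the transition state should be central in overall progress. The forecaster argued that partly made and partly broken bonds in a four-centred ring would overlap poorly, and it expected a costly climb on that account.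

Two conventions are needed for the path itself: barriers are counted from the complex of the two partners; unless something else is named they are given in electronic energy, in the gas phase, at B3LYP-D3(BJ)/def2-SVP, and bond orders are Wiberg bond orders in the IAO basis. The place of the saddle point comes out of the calculation directly: the transition state comes at 40% of the stretch of the path in which the bonds change. The climb to it is a 66.2 kcal/mol barrier in electronic energy above the complex of the two partners at B3LYP-D3(BJ)/def2-SVP in the gas phase, beside which stands a 68.3 kcal/mol barrier in electronic energy above the complex of the two partners at ωB97M-V/def2-TZVP//B3LYP-D3(BJ)/def2-SVP in the gas phase. On the height, the blind forecast of 38.0 kcal/mol for the barrier in electronic energy above the complex of the two partners at B3LYP-D3(BJ)/def2-SVP in the gas phase was 28.2 kcal/mol too low. The blind forecast that the transition state would be central holds: judged by how far the bond changes have come, the transition state is central.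

Just beyond the saddle point the thing to look at is the four-membered arrangement, with oxygen held between its old carbon and its new one: 50% into the stretch of the path in which the bonds change, the electronic energy at B3LYP-D3(BJ)/def2-SVP in the gas phase stands at 63.0 kcal/mol above the complex of the two partners; C2-C4 is 1.71 Å long (bond order 0.75), O7-C3 is 1.85 Å long (0.54), C2-O7 is 1.61 Å long (0.61). Concerning the sequence of the carbon-carbon bond and the departing carbon-oxygen bond, the blind forecast that C2-C4 would change before C2-O7 along the path holds: along the path C2-O7 lags behind C2-C4. As for the profile of the whole event, the forecast that the path would run in two stages does not hold: the path runs in one stage. What remains to inspect is the product end, where the contact of O7 with C2 and the two new bonds are the quantities of interest: 98% into the stretch of the path in which the bonds change, the electronic energy at B3LYP-D3(BJ)/def2-SVP in the gas phase stands at 15.1 kcal/mol above the complex of the two partners; C2-C4 is 1.54 Å long (bond order 0.95), O7-C3 is 1.46 Å long (0.91), C2-O7 is 2.16 Å long (0.09).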